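`CO[C:3](=[CH2:1])[N-:2][N+:7]#[C:5]c1ccccc1`

Let us begin with what sits on the reacting atoms. C3 carries a methoxy group and is joined by a double bond to C1, a methylene end. Next to C3 stands N2, with a formal negative charge, then N7, with a formal positive charge, and then C5, which carries a phenyl ring. We write the step on the board: `CO[C:3](=[CH2:1])[N-:2][N+:7]#[C:5]c1ccccc1>>CO[C:3]1=[N:2][N:7]=[C:5](c2ccccc2)[CH2:1]1`

As drawn, from left to right, this step is a 1,5-electrocyclisation of an N-vinyl nitrile imine.

On the left the atoms C1, C3, N2, N7 and C5 form an open chain of five, and the new bond joins its two ends. One bond forms, C5-C1. The molecule on the right holds a five-membered ring. In that drawing N2-C3 rises to a double bond and C3-C1 drops to a single bond. C5-N7 is drawn triple on the left and double on the right. N2 and N7 carry no formal charge on the right. The methoxy group stays on C3, the phenyl ring stays on C5, and C1 keeps both of its hydrogens, so no hydrogen moves in this step.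

Now we walk along the path, and we need two conventions for that. The level is B3LYP-D3(BJ)/def2-SVP in the gas phase and the energies are given in electronic energy, unless something else is named; a barrier is counted from the minimum at the reactant end of the path. By bond order is meant the Wiberg bond order in the IAO basis, by charge the IAO charge.

Our eye goes to the two ends of the chain. We look at C5-C1, and at 2% of the stretch of the path in which the bonds change the electronic energy at B3LYP-D3(BJ)/def2-SVP in the gas phase is 10.1 kcal/mol above the minimum at the reactant end of the path, with C5-C1 at 2.78 Å (bond order 0.11).

Where does the transition state lie along this stretch? The transition state comes at 29% of the stretch of the path in which the bonds change.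

How high is it? The climb comes out as a barrier of 13.4 kcal/mol in electronic energy above the minimum at the reactant end of the path at B3LYP-D3(BJ)/def2-SVP in the gas phase. Beside that stands a barrier of 10.8 kcal/mol in electronic energy above the minimum at the reactant end of the path at ωB97M-V/def2-TZVP//B3LYP-D3(BJ)/def2-SVP in the gas phase.

How far has the bond change come at the transition state? Judged by how far the bond change has come at the transition state, 24% (under 40% early, over 60% late), the transition state is early; the per cent of the stretch says where it lies on the way, which is another measure. The path runs in one stage.

At what point of the stretch does the new bond get through half of its change? C5-C1 reaches half of its change at 49% of the stretch of the path in which the bonds change.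

Now we turn to C5-C1 once more, at the close of the stretch, and at 100% of the stretch of the path in which the bonds change the electronic energy at B3LYP-D3(BJ)/def2-SVP in the gas phase is 28.5 kcal/mol below the minimum at the reactant end of the path, with C5-C1 at 1.65 Å (bond order 0.96).

At 100% of that stretch the path is not yet at its end: the energy there lies 17.1 kcal/mol above the minimum at the product end of the path. For the step the calculation gives a reaction energy of -45.6 kcal/mol in electronic energy between the minima at the two ends of the path at B3LYP-D3(BJ)/def2-SVP in the gas phase. This step's reaction energy is better taken from ωB97M-V/def2-TZVP, which on the same geometries gives -56.6 kcal/mol.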